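`FC(F)(F)[C:4]#[N+:3][O-:8].COC(=O)[C:5](C(F)F)=[O:2]`

Start with the ring of five atoms in which the bonds change: C4, N3 and O8 from one molecule, C5 and O2 from the other. Here is the step as drawn: `FC(F)(F)[C:4]#[N+:3][O-:8].COC(=O)[C:5](C(F)F)=[O:2]>>COC(=O)[C@@:5]1(C(F)F)[O:8][N:3]=[C:4](C(F)(F)F)[O:2]1`. As drawn, from left to right, this step is a 1,3-dipolar cycloaddition of a nitrile oxide to a carbonyl group.

What can you read off the structures? C4 carries the trifluoromethyl group and is triply bonded to N3, and N3 carries O8, with a positive formal charge on N3 and a negative one on O8. C5 carries the difluoromethyl group and the ester group and is double-bonded to O2. Two bonds form, C4-O2 and O8-C5, while C4-N3 drops to a double bond and O2-C5 drops to a single bond.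

Now, what do you want to know about this step? How high is its barrier? From where do you count it? What happens to the number when the level of theory changes, and what happens when a continuum solvent surrounds the molecules?

You need a convention before any number: unless something else is named, barriers are counted from the separated molecules and given in electronic energy, in the gas phase, at ωB97M-V/def2-TZVP//B3LYP-D3(BJ)/def2-SVP. For this saddle point, the calculation gives a barrier of 8.8 kcal/mol at ωB97M-V/def2-TZVP//B3LYP-D3(BJ)/def2-SVP in the gas phase, in electronic energy, above the separated molecules.

Is that the whole answer? Look at the reactant end of the path. The two molecules also form a complex there, and this minimum is a starting point of its own. From it, the same saddle point carries a barrier of 14.8 kcal/mol at ωB97M-V/def2-TZVP//B3LYP-D3(BJ)/def2-SVP in the gas phase, in electronic energy, above the complex of the two partners.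

How far apart do the two zeros lie? Counted from the complex of the two partners the barrier in electronic energy at B3LYP-D3(BJ)/def2-SVP in the gas phase is 7.9 kcal/mol higher than counted from the separated molecules. The depth of the complex is no sharp number here: in a double-zeta basis close partners borrow each other's basis functions, and that lowers both the complex and the transition state by a few kcal/mol against the separated molecules.

Now hold the geometries still and change the method. What does each level give? With the saddle point and the minima on both sides kept as optimised at B3LYP-D3(BJ)/def2-SVP, the barrier in electronic energy above the separated molecules in the gas phase comes to 6.2 kcal/mol at B3LYP-D3(BJ)/def2-SVP, 8.0 kcal/mol at M06-2X/6-31G(d), 6.7 kcal/mol at PBE0-D3(BJ)/def2-SVP and 8.8 kcal/mol at ωB97M-V/def2-TZVP. Set against the geometry's own level, from B3LYP-D3(BJ)/def2-SVP to M06-2X/6-31G(d)//B3LYP-D3(BJ)/def2-SVP the barrier, counted from the separated molecules, rises by 1.8 kcal/mol; both barriers are in electronic energy in the gas phase. Next in line, from B3LYP-D3(BJ)/def2-SVP to PBE0-D3(BJ)/def2-SVP//B3LYP-D3(BJ)/def2-SVP the barrier, counted from the separated molecules, moves by 0.5 kcal/mol: the two values count as about the same; both barriers are in electronic energy in the gas phase.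

And the continuum solvents? Four cases belong here, two solvents with two models each. To begin with, the barrier, counted from the separated molecules, rises by 1.7 kcal/mol on the way from the gas phase into a conductor-like polarizable continuum model of toluene, at B3LYP-D3(BJ)/def2-SVP, in electronic energy. Next, the barrier, counted from the separated molecules, rises by 2.3 kcal/mol on the way from the gas phase into the SMD (solvation model based on density) continuum model of toluene, at B3LYP-D3(BJ)/def2-SVP, in electronic energy. Changing the solvent, the barrier, counted from the separated molecules, rises by 3.0 kcal/mol on the way from the gas phase into a conductor-like polarizable continuum model of acetonitrile, at B3LYP-D3(BJ)/def2-SVP, in electronic energy. And finally, the barrier, counted from the separated molecules, rises by 3.1 kcal/mol on the way from the gas phase into the SMD (solvation model based on density) continuum model of acetonitrile, at B3LYP-D3(BJ)/def2-SVP, in electronic energy.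

Where does the step lead? It leads to the closed ring, with O2 and O8 both bonded to C5. The path has a -29.5 kcal/mol reaction energy at B3LYP-D3(BJ)/def2-SVP in the gas phase, in electronic energy, between the minima at the two ends of the path. It also shows a -39.1 kcal/mol reaction energy at ωB97M-V/def2-TZVP//B3LYP-D3(BJ)/def2-SVP in the gas phase, in electronic energy, between the minima at the two ends of the path.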